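Student: For the step `C=[CH:5]C.N[N:4](O)[CH:2]=O>>C=[C:5](C)[CH:2]=O.N[NH:4]O`, how high is the barrier, and what does the transition state look like?

Let us begin with what the forecaster could see, and what it could not. It had the structures, the bonds that change, the level and the medium, and it had no number from the calculation. So take the structures as it took them: partner A is `C=[CH:5]C`, which bears C5 and H5, and partner B is `N[N:4](O)[CH:2]=O`, which bears C2 and N4. In partner A, C5 is the inner alkene carbon, and it carries a methyl group, H5 and a double bond to a methylene end. In partner B, N4 carries an amino group, a hydroxy group and the formyl carbon C2. Read across the arrow and you can name the changes yourself. Two bonds form, C5-C2 and H5-N4, and two break, C5-H5 and N4-C2. The formyl group moves from N4 to C5, and H5 moves the opposite way, from C5 to N4.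

Now follow the forecaster's thinking, one step at a time. The forecaster pictured all four reacting atoms in one ring at the transition state. It reasoned that nothing would assist this exchange: no good leaving group, no polarized nucleophile, no allowed pericyclic path. It judged that C5 would be a poor carbon nucleophile and that C5-H5 would be a strong bond to give up. It expected N4-C2 to be costly to break, since lone-pair donation from the nitrogen into the carbonyl should strengthen it. The forecaster concluded that the barrier should be of the order found for unassisted four-center exchanges at unactivated bonds to hydrogen. For the geometry, the forecaster reasoned that the forming C5-C2 should still be stretched at the saddle point and that the breaking N4-C2 should have grown past its normal amide length. It argued that trading C5-H5 and N4-C2 for C5-C2 and H5-N4 should be close to thermoneutral once the product's conjugation was counted. It concluded that the transition state should then stand central between reactant and product.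

With that in hand, we can open the calculation, and the height of the climb is your question, so it goes at the front. The level is ωB97M-V/def2-TZVP//B3LYP-D3(BJ)/def2-SVP in the gas phase and the energies are given in electronic energy, unless something else is named; a barrier is counted from the complex of the two partners. The step costs a 69.0 kcal/mol barrier in electronic energy above the complex of the two partners at ωB97M-V/def2-TZVP//B3LYP-D3(BJ)/def2-SVP in the gas phase. The blind forecast of 58.0 kcal/mol for the barrier in electronic energy above the complex of the two partners at ωB97M-V/def2-TZVP//B3LYP-D3(BJ)/def2-SVP in the gas phase came out 11.0 kcal/mol too low. For the step as a whole, the calculation has a reaction energy in electronic energy between the minima at the two ends of the path at ωB97M-V/def2-TZVP//B3LYP-D3(BJ)/def2-SVP in the gas phase that comes to 2.7 kcal/mol.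

Your second question concerns the shape, and the path itself comes next. The path has a single stage. Along the path C5-H5 and C5-C2 change together, and along the path C5-H5 and H5-N4 change together.

Now look at the new carbon-carbon contact. The path finishes with C5-C2 at 1.48 Å at the product end of the path, and the optimised saddle point has C5-C2 at 1.92 Å at the transition state. The forecast of 2.05 Å for C5-C2 came out 0.13 Å too long, which counts as a hit.

Turn then to the bond that the formyl carbon gives up. The path opens with N4-C2 at 1.35 Å at the reactant end of the path, and the saddle point has N4-C2 at 1.59 Å at the transition state. The forecast of 1.75 Å for N4-C2 came out 0.16 Å too long.

The hydrogen is the remaining traveller in the ring. Its old bond starts from C5-H5 at 1.10 Å at the reactant end of the path and stands at C5-H5 at 1.38 Å at the transition state. Its new bond shows H5-N4 at 1.32 Å, and next comes H5-N4 at 1.02 Å at the product end of the path.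

Lengths alone leave open how far each bond has come, so we need a second measure. Bond orders are Wiberg bond orders in the IAO basis and charges are IAO charges, at B3LYP-D3(BJ)/def2-SVP. The electrons deserve a glance here. The gap from the HOMO of partner A to the LUMO of partner B at B3LYP-D3(BJ)/def2-SVP, 7.0 eV, and the gap from the HOMO of partner B to the LUMO of partner A at B3LYP-D3(BJ)/def2-SVP, 7.0 eV, are about the same. Across the ring, partner A has given up 0.15 e of charge at the transition state, and partner B has taken up 0.15 e of charge at the transition state.

Now take the bonds in pairs. The two forming bonds show C5-C2 with a bond order of 0.49 at the transition state and H5-N4 with a bond order of 0.40. The two breaking bonds show C5-H5 with a bond order of 0.38 and N4-C2 with a bond order of 0.76. Put these on a common scale, from the reactant's value to the product's. C5-C2 has covered 47% of the way to its product bond order at the transition state, and H5-N4 has covered 44% of the way to its product bond order. C5-H5 has covered 60% of the way to its product bond order, and N4-C2 has covered 40% of the way to its product bond order. On average the four forming and breaking bonds stand at 48% of their change in bond order. The blind forecast that the transition state would be central holds: the saddle point is central.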